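Bonds to make and change in `CCOc1cccc([C:6]#[N+:8][S-:9])c1.C[CH:5]=[CH2:3]>>CCOc1cccc([C:6]2=[N:8][S:9][C@H:5](C)[CH2:3]2)c1`: C6-C3 and S9-C5 form, C6-N8 drops to a double bond, and C3-C5 drops to a single bond. No atom leaves, and every atom of both partners ends up in the product.

Left partner: `CCOc1cccc([C:6]#[N+:8][S-:9])c1`, a nitrile sulfide. C6 is the carbon of the carbon-nitrogen triple bond and carries an aryl ring directly. N8 is drawn with a formal plus charge, and S9, at the end of the chain, with a formal minus charge. The ethoxy group stands on the aryl ring, meta to C6, and none of its bonds changes.

Right partner: `[CH2:3]=[CH:5]C`, propene. C3 is the terminal methylene carbon of the double bond, and C5 is the inner carbon, the one bearing the methyl group.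

Now read the product, `CCOc1cccc([C:6]2=[N:8][S:9][C@H:5](C)[CH2:3]2)c1`. C6 and S9 are the two ends of the three-atom chain C6, N8, S9, and C3 and C5 are the two carbons of the alkene unit. Each end of the chain picks up one alkene carbon: C6 bonds to the methylene carbon C3, and S9 bonds to the methyl-bearing carbon C5. That closes a five-membered ring, read round as C6, N8, S9, C5, C3.

Quick bookkeeping at C6: on the reactant side it has a triple bond to N8 and a single bond to the aryl ring. On the product side it has a double bond to N8 and single bonds to the aryl ring and C3, so it stays at four bonds. N8 and S9 are neutral as drawn in the product, and the formal charges are gone. C5 becomes a stereocentre carrying hydrogen, the methyl group, S9 and C3, and the product is drawn as one enantiomer.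

How high is the barrier to closing this ring?

No structure was relaxed in a solvent: each number there rests on single points at the gas-phase geometries and is set against the gas phase; energies are electronic, at B3LYP-D3(BJ)/def2-SVP, the barrier counted from the complex of the two partners; 0.5 kcal/mol or less counts as about the same.

The calculation gives this cycloaddition a barrier of 13.2 kcal/mol in the gas phase.

Acetonitrile raises the barrier by 0.5 kcal/mol in the conductor-like model and raises it by 0.5 kcal/mol in SMD: both count as about the same as in the gas phase.

Toluene raises the barrier by 0.3 kcal/mol in the conductor-like model and raises it by 0.4 kcal/mol in SMD: both count as about the same as in the gas phase.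

Acetonitrile and toluene leave the barrier about where the other does, 0.2 kcal/mol apart, both in the conductor-like model.

By charge is meant the IAO charge.

The labelled atoms are C6, N8 and S9 of the nitrile sulfide and C3 and C5 of the propene double bond; at them C6-C3 and S9-C5 form, C6-N8 drops to a double bond and C3-C5 drops to a single bond.

The labelled atoms bear about as much charge, whatever its sign, at the transition state as at the reactant end of the path.

Of every 100 steps computed alike whose labelled atoms bear about as much charge, signs aside, at the transition state, acetonitrile in the conductor-like model lowers the barrier in 46, leaves it about the same in 36 and raises it in 18: this step is one of the 36 with about the same barrier; in SMD acetonitrile leaves this step's barrier about the same.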